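The forecaster thought the silicon atom on the five-membered ring would be the centre of the whole problem. The step as drawn is `C[SiH:6](C)[C@H:7]1[CH:3]=[CH:1][CH:9]=[C:4]1Cl>>C[SiH:6](C)[C@@:4]1(Cl)[CH:7]=[CH:3][CH:1]=[CH:9]1`. As drawn, from left to right, this step is a [1,5]-sigmatropic shift of a silyl group around a cyclopentadiene ring.

In the reactant the ring holds five carbons: C7, C3, C1, C9 and C4. C7 is the saturated ring carbon, and it carries the dimethylsilyl group and a hydrogen. C4 is its neighbour in the ring and carries the chlorine. Double bonds join C3 to C1 and C9 to C4. In the product C4 is the saturated carbon, bearing both silicon and chlorine, and double bonds now join C7 to C3 and C9 to C1. The hydrogen on C7 stays on that carbon, the chlorine stays on C4, and the two methyl groups stay on silicon. Si6-C4 forms and Si6-C7 breaks. C7-C3 rises to a double bond, as does C9-C1, while C4-C9 drops to a single bond, as does C1-C3.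

From these structures one would expect silicon to bridge C7 and C4 at the transition state, with the five ring carbons sharing a delocalised electron system. The forecaster reasoned that silicon would suit this motion because its large, diffuse valence orbitals should overlap with both ring carbons at once. It reasoned that the carbon-silicon bond should be long and relatively weak. The forecaster argued that the chlorine on C4 would be the feature that mattered. It expected the product to be somewhat less stable than the reactant, because silicon and chlorine would share one saturated carbon and chlorine would leave its vinylic position. The forecaster concluded that the chlorine should add to the barrier. The forecaster expected both silicon-carbon contacts to be stretched beyond a normal single bond at the transition state. It expected the contact to C4 to be slightly the longer of the two. The forecaster judged that the transition state should be central.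

For the energies, energies are given in free energy (low modes after Grimme, 1 M) at ωB97M-V/def2-TZVP//B3LYP-D3(BJ)/def2-SVP in the gas phase, unless something else is named, and a barrier is counted from the minimum at the reactant end of the path. The calculation gives a barrier in free energy (low modes after Grimme, 1 M) above the minimum at the reactant end of the path at ωB97M-V/def2-TZVP//B3LYP-D3(BJ)/def2-SVP in the gas phase that comes to 16.2 kcal/mol. The blind forecast of 17.0 kcal/mol for the barrier in free energy (low modes after Grimme, 1 M) above the minimum at the reactant end of the path at ωB97M-V/def2-TZVP//B3LYP-D3(BJ)/def2-SVP in the gas phase was 0.8 kcal/mol too high, which counts as a hit. The profile then ends on a reaction energy in free energy (low modes after Grimme, 1 M) between the minima at the two ends of the path at ωB97M-V/def2-TZVP//B3LYP-D3(BJ)/def2-SVP in the gas phase that comes to 3.2 kcal/mol.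

Next, the contact to C7. The optimised structures have an Si6-C7 distance of 1.94 Å at the reactant end of the path and an Si6-C7 distance of 2.21 Å at the transition state. The forecast of 2.25 Å for Si6-C7 was 0.04 Å too long, which counts as a hit. The new contact to C4 is the other length to read. Here the computed path has an Si6-C4 distance of 1.95 Å at the product end of the path and an Si6-C4 distance of 2.22 Å at the transition state. The forecast of 2.30 Å for Si6-C4 was 0.08 Å too long, which counts as a hit. Set side by side, Si6-C4 at the transition state, 2.22 Å, and Si6-C7, 2.21 Å, are about the same.

The ring comes next. The charges are IAO charges and the bond orders are of Wiberg's kind, in the IAO basis, at B3LYP-D3(BJ)/def2-SVP. The transition state carries a C7-C3 bond order of 1.35 at the transition state and a C9-C1 bond order of 1.43. The same structure has a C4-C9 bond order of 1.33 and a C1-C3 bond order of 1.45.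

Charges at the three atoms of the shift come after that. Silicon carries a charge of 0.97 e on Si6 at the reactant end of the path and a charge of 1.00 e on Si6 at the transition state. C7 has a charge of -0.37 e on C7 at the reactant end of the path and a charge of -0.25 e on C7 at the transition state. C4 has a charge of -0.03 e on C4 at the reactant end of the path and a charge of -0.10 e on C4 at the transition state.

Then the shape of the path. The path runs in one stage, and along the path Si6-C7 and Si6-C4 change together. The two silicon-carbon contacts have their bond orders as well: the transition state holds an Si6-C4 bond order of 0.37 at the transition state and an Si6-C7 bond order of 0.38. In terms of progress, Si6-C4 has made 47% of its change in bond order, and Si6-C7 has made 52% of its change in bond order. The two forming and breaking bonds have made 49% of their change in bond order on average. Si6-C7 and Si6-C4 are about equally far along at the transition state. The blind forecast that the transition state would be central holds: this is a central transition state.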